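`C/[N:2]=[CH:5]/[C:3](O)=[CH:6]\C`

A methyl group sits on N2, a hydroxyl group on C3 and another methyl group on C6 in the open-chain reactant of the step `C/[N:2]=[CH:5]/[C:3](O)=[CH:6]\C>>C[N:2]1[CH:5]=[C:3](O)[CH:6]1C`. Its class: steps of two public data sets, computed anew, in which bonds between the same elements form, break and change their order in the same pattern. The reactant, `C/[CH:6]=[C:3](O)\[CH:5]=[N:2]\C`, is a neutral chain whose reacting atoms run N2, C5, C3, C6, with N2 and C6 as its two ends. N2 carries its methyl group and a double bond to C5, and these two atoms make up an imine unit. C5 bears one hydrogen and is joined by a single bond to C3. C3 carries the hydroxyl group and a double bond to C6, and these two atoms make up an enol unit. C6 bears one hydrogen and its methyl group. The chain therefore holds two double bonds, one on either side of the single bond C3-C5. No bond to the hydroxyl group, to either methyl group or to a hydrogen forms or breaks, and reactant and product are isomers. The two ends of the chain join: the new bond C6-N2 forms. In the same step, C5-N2 drops to a single bond, C3-C6 drops to a single bond and C3-C5 rises to a double bond. One bond forms and none breaks. The product, `C[CH:6]1[C:3](O)=[CH:5][N:2]1C`, is a neutral ring of four atoms closed by C6-N2, and its one double bond lies between C3 and C5. N2 now bears three single bonds, to its methyl group, to C5 and to C6. C6 is a saturated ring carbon bearing its hydrogen and its methyl group, C5 is a ring alkene carbon bearing its hydrogen, and C3 is a ring alkene carbon bearing the hydroxyl group. Electronic energies in the gas phase, barriers from the minimum at the reactant end of the path; both levels on geometries from B3LYP-D3(BJ)/def2-SVP. At M06-2X/def2-TZVP this step's barrier is 54.2 kcal/mol, at ωB97M-V/def2-TZVP 52.9 kcal/mol: a move by -1.3 kcal/mol. For that change the class's median is -1.6 kcal/mol over 261 steps computed alike; eight of ten lie between -2.2 kcal/mol and -1.2 kcal/mol; this step lies inside that span. What to allow for on a next step of this class computed alike: 0.6 kcal/mol around the barrier at M06-2X/def2-TZVP with the class's median added, as in eight of ten or more of these steps. This step's own sum, 52.6 kcal/mol, misses its barrier at ωB97M-V/def2-TZVP by 0.3 kcal/mol: within the allowance; with nothing added the two barriers lie 1.3 kcal/mol apart; this step is itself among the 261 steps counted.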